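`c1(c([c:3](C(=[O:9])OC)[n:10]([n:4]1)-[c:7]1[cH:2]ccc[c:8]1[N+:6](=[O:1])[O-])N)C#N`
`c12c(c[cH:17][c:11](-[c:18]3[c:12]([C:15]([OH:16])=O)c(C)c[o:14]3)[c:13]2[OH:19])c(CC)ccc1`

The moving part is a single bond between ring atoms: N10-C7 in compound P, `c1(c([c:3](C(=[O:9])OC)[n:10]([n:4]1)-[c:7]1[cH:2]ccc[c:8]1[N+:6](=[O:1])[O-])N)C#N`, and C11-C18 in compound Q, `c12c(c[cH:17][c:11](-[c:18]3[c:12]([C:15]([OH:16])=O)c(C)c[o:14]3)[c:13]2[OH:19])c(CC)ccc1`. Each shows a turn about the bond that joins two aromatic rings, by way of the flat form. Both axes link a carbocyclic ring to a heteroaromatic ring. The difference at the axis lies at its heteroaromatic end, which is a ring nitrogen of a pyrazole in compound P and a furan carbon in compound Q, while the carbocyclic end is a benzene carbon in compound P and a naphthalene carbon in compound Q. A neural network potential named OrbMol v2 produced both energies and geometries.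

In compound P the pyrazole also carries an amino group and a nitrile, both away from the axis. Next to the axis of compound P, N4 is bare, C3 bears an acyl carbon, C2 bears a hydrogen and C8 bears a nitro group. The acyl carbon belongs to a methyl ester, whose carbonyl oxygen is O9, and H2 is the hydrogen on C2. Going through the plane brings C3 of compound P past C2 and N4 past C8. Gas-phase electronic energy is meant, counted from the first minimum. Compound P takes a climb of 12.1 kcal/mol to the saddle point for compound P. One starting conformer of each molecule was followed. The twist about N10-C7 of compound P is about 80° in the starting form, 8° at the top of the barrier and about 75° in the final form. The dihedral angle C3-N10-C7-C8 of compound P is 165° at the top of the barrier. Where C3 of compound P passes C2, O9···H2 closes to 1.98 Å at the top of the barrier. N6 is the nitrogen of the nitro group on C8. Where N4 of compound P passes C8, the nearest approach is N4···N6 at 2.54 Å. The angle N10-C7-C8 of compound P is 122° in the starting form, 121° at the top of the barrier and 121° in the final form. N10-C7 of compound P keeps the value 1.43 Å from start to end. The group joined through C8-N6 of compound P turns as well. The end minus the start of compound P is 0.4 kcal/mol, too little to call one the lower.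

In compound Q an ethyl group sits on the far ring of the naphthalene, and a methyl group sits on the furan beside C12. Around C11-C18 of compound Q, C17 bears a hydrogen, C13 bears a hydroxy group, O14 is bare and C12 bears an acyl carbon. The acyl carbon C15 belongs to a carboxylic acid, whose hydroxy oxygen is O16. H19 is the hydroxy hydrogen of the naphthol, and H17 sits on C17. At the top of the barrier C13 of compound Q faces O14 and C17 faces C12. Compound Q takes a climb of 3.8 kcal/mol to the saddle point for compound Q. At the top of the barrier the twist about C11-C18 of compound Q comes to 11°; it is about 45° in the starting form and about 45° in the final form. The torsion C13-C11-C18-C12 of compound Q is 166° at the top of the barrier. On the edge where C13 of compound Q faces O14, the closest contact at the top of the barrier is H19···O14 at 1.76 Å. Where C17 of compound Q passes C12, H17···O16 closes to 2.14 Å at the top of the barrier. In the starting form C11-C18 of compound Q is 1.46 Å, at the top of the barrier 1.47 Å, in the final form 1.46 Å. The angle C11-C18-C12 of compound Q moves from 135° through 136° at the top of the barrier to 135°. C12-C15 of compound Q turns as well on the way. End minus start of compound Q is 0.0 kcal/mol, too little to call one the lower. One way over the top was found per molecule, and more may exist. Each climb above is read from that saddle point. The potential was trained to match ωB97M-V/def2-TZVPD. Both profiles come from that single treatment. Compound Q passes over a barrier 8.3 kcal/mol lower than that of compound P. Compound P carries a nitro group and an ester beside its axis, and compound Q a hydroxy group and a carboxylic acid. These are different molecules, so a gap in barrier need not come from the axis alone.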